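Question: for the addition of the azide `N#CCN=[N+]=[N-]` to the alkyne `CCC#CC(=O)OC`, follow the path from the reactant end to the product end and say where the transition state lies, how the bond changes are spread along the path, and how high the barrier is.

Answer. At the reactant end there are two separate molecules. With labels, the azide is `N#CC[N:1]=[N+:9]=[N-:2]`. N1 carries the cyanomethyl group, N9 is the middle nitrogen with the formal positive charge, and N2 is the terminal nitrogen with the formal negative charge. The alkyne is `CC[C:5]#[C:8]C(=O)OC`. C5 carries the ethyl group, C8 carries the methyl ester group, and a triple bond joins the two carbons. The product is `CC[c:5]1[n:2][n:9][n:1](CC#N)[c:8]1C(=O)OC`, in which a five-membered ring holds three nitrogen atoms and two carbon atoms. Reading the drawn structures against each other, two bonds form. N1-C8 forms between the substituted nitrogen and the ester-bearing carbon. N2-C5 forms between the terminal nitrogen and the ethyl-bearing carbon. The whole labelled reaction is `N#CC[N:1]=[N+:9]=[N-:2].CC[C:5]#[C:8]C(=O)OC>>CC[c:5]1[n:2][n:9][n:1](CC#N)[c:8]1C(=O)OC`.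

Three things are open. Where on the path does the transition state lie? In how many stages do the bonds change? How high is the barrier?

Two conventions are needed for the walk along the path. For the energies, what follows is electronic energy at B3LYP-D3(BJ)/def2-SVP in the gas phase wherever nothing else is named, with each barrier counted from the complex of the two partners. For the bonds, the bond orders are of Wiberg's kind, in the IAO basis.

The place to look near the start of the stretch is the pair of gaps between the ends of the azide and the two alkyne carbons. In the calculation, 4% into the stretch of the path in which the bonds change, the electronic energy at B3LYP-D3(BJ)/def2-SVP in the gas phase stands at 15.0 kcal/mol above the complex of the two partners; N1-C8 is 2.46 Å long (bond order 0.07), N2-C5 is 2.44 Å long (0.09).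

The next thing to look for is the top of the energy profile. According to the computed path, the transition state comes at 30% of the stretch of the path in which the bonds change. There the two gaps can be read again: 30% into the stretch of the path in which the bonds change, the electronic energy at B3LYP-D3(BJ)/def2-SVP in the gas phase stands at 20.8 kcal/mol above the complex of the two partners; N1-C8 is 2.20 Å long (bond order 0.25), N2-C5 is 2.12 Å long (0.32). How do the two new bonds stand relative to each other at this point? By the bond orders, at the transition state, N2-C5 and N1-C8 are about equally far along. As to the character of the saddle point, judged by how far the bond changes have come, the transition state is early.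

How are the bond changes spread over the path? The computed bond orders show that along the path the bonds change in one stage. The midpoints of the two new bonds are located as well: N1-C8 reaches half of its change at 57% of the stretch of the path in which the bonds change, and N2-C5 reaches half of its change at 54% of that stretch.

Beyond these midpoints the thing to look at is the ring on the product side, again through the two new bonds and the energy. On this side of the path, 74% into the stretch of the path in which the bonds change, the electronic energy at B3LYP-D3(BJ)/def2-SVP in the gas phase stands at 12.6 kcal/mol below the complex of the two partners; N1-C8 is 1.73 Å long (bond order 0.85), N2-C5 is 1.60 Å long (0.97).

The height remains. The path's own top corresponds to a 20.8 kcal/mol barrier in electronic energy above the complex of the two partners at B3LYP-D3(BJ)/def2-SVP in the gas phase. A single-point energy on the same geometries yields a 24.0 kcal/mol barrier in electronic energy above the complex of the two partners at ωB97M-V/def2-TZVP//B3LYP-D3(BJ)/def2-SVP in the gas phase.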